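`CO[C-:3]([CH:9]=[CH2:7])[N+:1](C)=[CH2:4]>>CO[C:3]1=[CH:9][CH2:7][CH2:4][N:1]1C`

`C[Si](C)(C)[C-:3]([CH:9]=[CH2:7])[N+:1](C)=[CH2:4]>>C[Si](C)(C)[C:3]1=[CH:9][CH2:7][CH2:4][N:1]1C`

The two reactions shown share their class: either one, taken from left to right as drawn, is a 1,5-electrocyclisation of a C-vinyl azomethine ylide.

The one change: C3 bears a methoxy group in the methoxy member and a trimethylsilyl group in the trimethylsilyl member. On the left-hand side of each reaction stands an open chain with a vinyl group on C3. C3 carries the formal negative charge and N1 the formal positive charge; N1 is double-bonded to the methylene carbon C4, and the vinyl group is C9 double-bonded to the methylene end C7. On the right-hand side stands a neutral five-membered ring of N1, C3, C9, C7 and C4. The drawn changes are the same for both members. C4-C7 is the new bond, and it closes the ring. N1-C4 drops to a single bond. C9-C7 drops to a single bond. C3-C9 rises to a double bond. No link between two atoms is gone; the two formal charges are. The changed group sits on C3 on both sides, directly on an atom whose bonds change: the negatively charged carbon on the left, a ring carbon at one end of the new double bond on the right. One atom separates C3 from each end of C4-C7: C9 on the way to C7, N1 on the way to C4.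

The level B3LYP-D3(BJ)/def2-SVP and the gas phase are common to the four reaction energies; a reaction energy is, for both members, the difference between the reactant and the product, each at its lowest located minimum, left-hand side subtracted from right-hand side; structures are not part of the comparison: reactants and products are those of B3LYP-D3(BJ)/def2-SVP, and so are the harmonic frequencies; lower means further towards the negative; at 1.0 kcal/mol or less apart, two reaction energies are too close to call; free energy is meant at 298.15 K, with each molecule as an ideal gas at 1 atm.

The methoxy member has a reaction energy of -42.5 kcal/mol in electronic energy, the trimethylsilyl member one of -41.0 kcal/mol; the difference comes to 1.5 kcal/mol, and the lower value belongs to the methoxy member.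

Taken in free energy, the reaction energy is -39.1 kcal/mol in the methoxy member's case and -39.1 kcal/mol in the trimethylsilyl member's: to the tenth the two values agree, too close to call.

Run the trimethylsilyl member's reaction forwards and the methoxy member's backwards, on paper: the energy of that exchange is the trimethylsilyl member's reaction energy less the methoxy member's.

The step from electronic energy to free energy changes the reaction energy of the methoxy member by +3.4 kcal/mol and that of the trimethylsilyl member by +1.9 kcal/mol; the difference reads +1.5 kcal/mol in electronic energy and 0.0 kcal/mol in free energy and so changes by 1.5 kcal/mol.

For this class the count runs over 122 pairs, which draw on 78 reactions: by size, reaction energies shift by 2.7 kcal/mol in the median and differences change by 0.3 kcal/mol; eight in ten differences change by no more than 0.9 kcal/mol; of 107 pairs with a lower member in electronic energy, that member is still the lower in free energy in 100, the other one in none, and the call is too close in 7; this pair was itself counted.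

On a further pair from this class, the difference in free energy can be put equal to the one in electronic energy, a rule that is off by 0.9 kcal/mol or less eight times out of ten; of the 107 ranked pairs the ranking survives in 100; one reaction energy alone shifts by 2.7 kcal/mol in the median, at least double the 0.3 kcal/mol of a difference; agreement between the two settings is counted; the accuracy of the harmonic treatment is a separate matter.

In this pair the difference changes by 1.5 kcal/mol, outside the rule's 0.9 kcal/mol; and a ranking is possible in electronic energy (the methoxy member lower) but not in free energy.

How often such an estimate holds was counted on some computed cases of the class; for further cases it may hold less often.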